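Start with the drawing: `CC1=C(/C=C/C(C)=C/C=C/C(C)=[CH:6]/[C:2]([NH:4][c:3]2ncnc3c2ncn3[C@@H]2O[C@H](CO)[C@@H](O)[C@@H]2O)=[O:5])C(C)(C)CCC1`. At one end sits a six-membered carbon ring with one ring double bond. One alkene carbon holds a methyl group, the other holds the chain, and next to that one a ring carbon holds two methyl groups. From there a run of alternating double and single bonds heads out, with a methyl branch on two of its carbons. It ends at C6, a carbon with one hydrogen, double-bonded to its chain neighbour and single-bonded to the carbonyl carbon C2. C2 holds O5 as its carbonyl oxygen and is bonded to N4. N4 carries H4 and C3. C3 belongs to the six-membered ring of a purine and sits between a ring nitrogen and a fusion carbon. The fused five-membered ring holds, on one of its nitrogens, an arabinose ring with a hydroxymethyl group and two hydroxyl groups.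

The moving part is C2-N4. What happens here is a turn around the carbon-nitrogen bond in an N-aryl amide. O5 and C6 stand on one end of that bond, H4 and C3 on the other, and the chain and the purine go wherever the turn takes them.

The drawing leaves a few things open. Which atom faces O5 at each stop? How far does C2-N4 stretch partway through the turn? Does N4 stay flat or pucker? How high is the top, and does the second minimum sit level with the first?

Behind energies and coordinates stands OrbMol v2, which is a neural network potential. Now the three stops, starting with the two torsions.

H4 and C3 trade places: H4 is on the side of O5 in the first minimum, C3 in the second minimum. The dihedral angle O5-C2-N4-H4 goes from about 0° in the first minimum to 82° at the saddle point and to about 175° in the second minimum. In the first minimum the torsion O5-C2-N4-C3 is about -170°, at the transition state -66°, in the second minimum about 0°. At the transition state H4 and C3 straddle the carbonyl plane and lean toward O5. C2-N4 is 1.40 Å in the first minimum, 1.46 Å at the saddle and 1.40 Å in the second minimum. OrbMol v2 aims to copy ωB97M-V with def2-TZVPD. The angle sum at N4 is 360° in the first minimum, about 350° at the saddle point and 360° in the second minimum. In the first minimum C2-O5 is 1.22 Å, at the saddle point 1.20 Å, in the second minimum 1.21 Å. In the first minimum C2-C6 is 1.47 Å, at the saddle point 1.47 Å, in the second minimum 1.48 Å.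

The measure is gas-phase electronic energy, from the starting minimum. The turn costs a 10.6 kcal/mol barrier. The path started from one initial conformer. The step ends 2.9 kcal/mol above its start. The profile closes with 7.7 kcal/mol for the reverse step. Just one of the two paths over the top was calculated.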